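`CC(C)/[CH:7]=[CH:8]/[O:4][CH2:2]/[CH:6]=[CH:1]/C>>CC(C)[C@@H:7]([C@@H:1](C)[CH:6]=[CH2:2])[CH:8]=[O:4]`

`CO/[CH:7]=[CH:8]/[O:4][CH2:2]/[CH:6]=[CH:1]/C>>CO[C@@H:7]([C@@H:1](C)[CH:6]=[CH2:2])[CH:8]=[O:4]`

The pair shown is made of two reactions of a single class: from left to right as drawn, a Claisen-type [3,3]-sigmatropic rearrangement of an allyl vinyl or allyl aryl ether, sulfide or amine each time.

Same in both: a chain of six atoms running C7, C8, O4, C2, C6, C1, with a methyl group on C1. Left-hand side, for the isopropyl member and the methoxy member alike: one open-chain ether, O4 joined to C8 and to C2, with double bonds between C7 and C8 and between C6 and C1. Right-hand side, again one molecule: an aldehyde, with C8 as its carbonyl carbon and O4 as its oxygen, attached to C7; C1 now bears a vinyl end made of C6 and C2.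

Bond changes, the same for both members. C7-C1 forms, and that is the one new bond between atoms unconnected on the left. O4-C2 breaks. C8-O4 rises to a double bond, and so does C2-C6. C7-C8 drops to a single bond, and so does C6-C1.

The one changed group sits on C7: an isopropyl group, joined through carbon, in the isopropyl member; a methoxy group, joined through oxygen, in the methoxy member. C7 is itself an atom whose bonds change, so on each side the group stands directly on such an atom: on the left at the C7 end of the double bond to C8, on the right on the carbon that links C8 and C1.

Lower means more negative or less positive, and a lower member is named only where the two differ by more than 1.0 kcal/mol; the four numbers rest on the structures optimised in the gas phase; neither the kind of energy nor the level changes: each number is an electronic reaction energy at B3LYP-D3(BJ)/def2-SVP; right-hand side less left-hand side, taken between the reactant and the product, each at its lowest located minimum: that is either member's reaction energy.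

In the gas phase, -12.7 kcal/mol is computed as the reaction energy of the isopropyl member, -15.1 kcal/mol as that of the methoxy member; the difference comes to 2.4 kcal/mol, and the lower value belongs to the methoxy member.

Taken in a conductor-like polarizable continuum model of acetonitrile, the reaction energy is -14.1 kcal/mol in the isopropyl member's case and -15.8 kcal/mol in the methoxy member's; the methoxy member's reaction energy is the lower of the two, by 1.7 kcal/mol.

The difference, the methoxy member's reaction energy less the isopropyl member's, is what a formal exchange would cost or give: the methoxy member's reaction forwards together with the isopropyl member's backwards.

From the gas phase to the conductor-like model of acetonitrile, -1.4 kcal/mol is the shift of the isopropyl member's reaction energy and -0.7 kcal/mol that of the methoxy member's; with its sign, the difference is -2.4 kcal/mol before and -1.7 kcal/mol after the change, 0.7 kcal/mol apart.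

For this class the count runs over 1,477 pairs, which draw on 1,515 reactions: by size, reaction energies shift by 1.1 kcal/mol in the median and differences change by 0.5 kcal/mol; eight in ten differences change by no more than 1.1 kcal/mol; a lower member can be named in the gas phase in 1,083 pairs: in the conductor-like model of acetonitrile the same member is lower in 952, the other in none, and the call is too close in 131; that count includes this pair.

For a pair of the class that was not counted, the difference in the conductor-like model of acetonitrile can be put equal to the one in the gas phase, a rule that is off by 1.1 kcal/mol or less eight times out of ten; the lower member stays the lower in 952 of 1,083 pairs that can be ranked; one reaction energy alone shifts by 1.1 kcal/mol in the median, at least double the 0.5 kcal/mol of a difference; the 1.1 kcal/mol reflects how the differences scatter, not how accurate the continuum model is.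

Carried over unchanged, this pair's difference would be off by 0.7 kcal/mol, within the 1.1 kcal/mol allowed; and the methoxy member keeps the lower reaction energy from the gas phase to the conductor-like model of acetonitrile.

How often such an estimate holds was counted on some computed cases of the class; for further cases it may hold less often.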